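Student: If somebody sees nothing but the drawn molecules, how high and how product-like does the saddle point of this reaction come out against a blind forecast?

Tutor: Let us begin with what the forecaster could see, and what not. It had the two reactants, `N[C:8](O)=[O:4]` and `C[N:1](C)[CH3:6]`, and the one product, `C[N:1](C)[C:8](N)(O)[O:4][CH3:6]`. It was told which bonds change, and it knew the method and the medium. It saw no energy, no length and no bond order.

The drawings themselves say this much. N1-C8 forms and C6-O4 forms, while C6-N1 breaks. The double bond C8-O4 drops to a single bond. The four labelled atoms N1, C6, O4 and C8 make up a ring of four atoms at the saddle point, and the methyl carbon C6 changes its partner from N1 to O4. In the product C8 carries an amino group, a hydroxy group, a methoxy group and a dimethylamino group.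

From here the forecaster reasoned toward a barrier. It reasoned that a methyl group handed between two heteroatoms would want an open, linear arrangement, which a ring of four atoms should distort. The forecaster judged the carbonyl oxygen to be a weak nucleophile toward carbon. It thought that the amine nitrogen would attack only reluctantly a carbonyl carbon that carries two donating groups. The forecaster argued that the product gives up the carbon-oxygen double bond and should lie above the reactants. All of this, in the forecaster's view, pointed to a high barrier.

On the look of the saddle point, the forecaster inferred that a step costing energy should have a transition state close to the product. It expected C6-O4 to be partly made there, with the old bond to nitrogen stretched. It expected N1-C8 to be the shorter of the two forming bonds, since it pictured nitrogen addition to the carbonyl carbon as the more advanced part.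

Now the geometry of the calculation. The saddle point shows lengths of 1.53 Å for N1-C8 and 2.09 Å for C6-O4 and 2.12 Å for C6-N1 at the transition state. For what comes next, the charges are IAO charges and the bond orders are of Wiberg's kind, in the IAO basis, at B3LYP-D3(BJ)/def2-SVP on the data set's geometries. On the bond from nitrogen to the carbonyl carbon: N1-C8 has made 85% of its change in bond order at the transition state. On the two bonds of the methyl carbon: C6-O4 has made 44% of its change in bond order, and C6-N1 has made 58% of its change in bond order. The former double bond appears as C8-O4 with a bond order of 1.18. Over the whole ring, the three forming and breaking bonds have made 62% of their change in bond order on average.

Next the energies, and a word on convention: energies are given in electronic energy at B3LYP-D3/TZVP in the gas phase, unless something else is named, and a barrier is counted from the separate reactants, each as the data set optimised it on its own. The energies are the RGD1 data set's own, at B3LYP-D3/TZVP; the set assigned the saddle point to this reaction with a trained classifier and reports no path followed from it at a DFT level; bond orders and charges are ours, at B3LYP-D3(BJ)/def2-SVP on the data set's geometries. The calculation gives a barrier in electronic energy at B3LYP-D3/TZVP in the gas phase (above the separate reactants, each as the data set optimised it on its own) that comes to 73.5 kcal/mol. For the balance of the two sides it gives a reaction energy of 11.0 kcal/mol in electronic energy at B3LYP-D3/TZVP in the gas phase (between the molecules of the two sides, each as the data set optimised it on its own). For the way back it gives a 62.5 kcal/mol reverse barrier in electronic energy at B3LYP-D3/TZVP in the gas phase (above the product as the data set optimised it on its own).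

That leaves the verdicts, item by item. On the height: the blind forecast of 55.0 kcal/mol for the barrier in electronic energy at B3LYP-D3/TZVP in the gas phase (above the separate reactants, each as the data set optimised it on its own) lies 18.5 kcal/mol under the calculated value. On the bond from nitrogen to the carbonyl carbon: the blind forecast of 1.85 Å for N1-C8 at the transition state is 0.32 Å longer than the calculated value. On the bond from the methyl carbon to oxygen: the forecast of 2.05 Å for C6-O4 is 0.04 Å shorter than the calculated value and counts as a hit. On the position of the saddle point: the blind forecast that the transition state would be late holds: this is a late transition state.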